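How far along its path does the saddle point lie when this beta-lactone splits into a ketene and an aldehyde, and where does that stand among steps of its class?

Good question; let us take it slowly. We begin at the reactant end of the path, before any bond has started to change, with the whole reaction as drawn: `CC(=O)c1ccc([C@@H:7]2[CH2:8][C:1](=O)[O:4]2)cc1>>CC(=O)c1ccc([CH:7]=[O:4])cc1.O=[C:1]=[CH2:8]`.

As drawn, from left to right, this step is a [2+2] cycloreversion of a beta-lactone to a ketene and a carbonyl compound.

Look at the reactant atom by atom. It is a lactone whose ring has four members, joined in the order C7, C8, C1, O4 and back to C7. C1 is the carbonyl carbon of the lactone: it carries an exocyclic oxygen by a double bond, and it has single bonds to C8 and to the ring oxygen O4. O4 has C1 on one side and C7 on the other, and it bears no further group. C8 is a methylene carbon, with two hydrogens and the ring neighbours C1 and C7. C7 is the substituted ring carbon. It carries one hydrogen and a benzene ring joined directly to it, and it is the one stereocentre of the molecule. At the para position of that benzene ring sits an acetyl group, which is bonded to none of the ring atoms of the lactone and appears unchanged in the product.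

Now read across the arrow. Two bonds break: C8-C7 and O4-C1. These two bonds share no atom, so the ring comes apart into two fragments of two ring atoms each. No new bond joins atoms that were separate. C8-C1 rises to a double bond, and C7-O4 rises to a double bond.

The fragment with C7 and O4 is a benzaldehyde with the acetyl group in the para position. C7 is now the aldehyde carbon, still holding its hydrogen and the benzene ring, and O4 is the aldehyde oxygen. The stereocentre of the reactant is gone. The fragment with C8 and C1 is ketene itself. C8 keeps its two hydrogens, C1 keeps its exocyclic oxygen, and C1 stands between them with a double bond to each. One molecule enters the step and two leave it.

A bond's progress is the share made of its change in Wiberg bond order from end to end of the path; the energies, electronic, in the gas phase, at B3LYP-D3(BJ)/def2-SVP, count from the minimum at the reactant end of the path. The step has a barrier of 49.3 kcal/mol and a reaction energy of +21.3 kcal/mol. At the saddle point C8-C7 measures 2.38 Å (bond order 0.30) and O4-C1 measures 1.67 Å (bond order 0.54). At the saddle point the two breaking bonds have come 59% of their way on the mean; its class, 143 steps computed alike, has a median of 62%, with eight of ten from 55% to 68%: this step lies inside that span. Halved at the median of their reaction energies, +25.4 kcal/mol, these steps show a median of 57% at the saddle points of the less uphill half and of 65% in the other half: in this class the bonds have come less far at the saddle points of the less uphill steps; this step is of the less uphill half. Over 87 classes computed alike the classes' saddle points lie at a median of 27% in the most downhill third of the classes, by their median reaction energies (-107.9 kcal/mol to -31.5 kcal/mol), of 39% in the middle third and of 51% in the third at the uphill end (-9.5 kcal/mol to +39.7 kcal/mol); this step's class, at +25.4 kcal/mol, stands in the last third; for related steps textbooks know this direction, the more downhill the earlier the saddle point, as the Hammond postulate.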